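`CC[C:8](=O)[N:6](C)/[CH:7]=[N:9]/c1ccc([N+](=O)[O-])cc1`

In the reactant, N6 carries a methyl group and a propanoyl group, whose carbonyl carbon is C8. N6 is also bonded to C7, which bears one hydrogen and is double-bonded to N9, and N9 carries a phenyl ring with a nitro group para to the nitrogen. The reaction as drawn is `CC[C:8](=O)[N:6](C)/[CH:7]=[N:9]/c1ccc([N+](=O)[O-])cc1>>CC[C:8](=O)[N:9](c1ccc([N+](=O)[O-])cc1)/[CH:7]=[N:6]/C`.

As drawn, from left to right, this step is a 1,3-shift of an acyl group between the two nitrogens of an amidine.

The C8-N9 bond forms and the C8-N6 bond breaks in this step. N6-C7 rises to a double bond and C7-N9 drops to a single bond. The methyl group remains on N6, and the aryl ring remains on N9. How high is the barrier for this change? What number does the same saddle point give for each kind of energy? What do other levels of theory and continuum solvents give on the same structures? And where does the step lead?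

Unless something else is named, an energy here is an electronic energy at ωB97M-V/def2-TZVP on geometries from B3LYP-D3(BJ)/def2-SVP in the gas phase and a barrier is counted from the reactant at its lowest located minimum. For this shift, the calculation finds a 40.0 kcal/mol barrier at ωB97M-V/def2-TZVP//B3LYP-D3(BJ)/def2-SVP in the gas phase, in electronic energy, above the reactant at its lowest located minimum.

With zero-point energy included, the step has a 38.1 kcal/mol barrier at ωB97M-V/def2-TZVP//B3LYP-D3(BJ)/def2-SVP in the gas phase, in electronic energy with zero-point energy, above the reactant at its lowest located minimum. Its enthalpy counterpart is a 38.1 kcal/mol barrier at ωB97M-V/def2-TZVP//B3LYP-D3(BJ)/def2-SVP in the gas phase, in enthalpy, above the reactant at its lowest located minimum. The harmonic free energy gives a 37.9 kcal/mol barrier at ωB97M-V/def2-TZVP//B3LYP-D3(BJ)/def2-SVP in the gas phase, in free energy (harmonic, 1 atm), above the reactant at its lowest located minimum. Treating the low modes after Grimme gives a 38.0 kcal/mol barrier at ωB97M-V/def2-TZVP//B3LYP-D3(BJ)/def2-SVP in the gas phase, in free energy (low modes after Grimme, 1 atm), above the reactant at its lowest located minimum. The standard state of a free energy for a dissolved species is the reference concentration at which that free energy is quoted. On the concentration scale, the two treatments give a 37.9 kcal/mol barrier at ωB97M-V/def2-TZVP//B3LYP-D3(BJ)/def2-SVP in the gas phase, in free energy (harmonic, 1 M), above the reactant at its lowest located minimum and a 38.0 kcal/mol barrier at ωB97M-V/def2-TZVP//B3LYP-D3(BJ)/def2-SVP in the gas phase, in free energy (low modes after Grimme, 1 M), above the reactant at its lowest located minimum. A parallel comparison starts from the level of the geometries: going from electronic energy to free energy (low modes after Grimme, 1 M) at B3LYP-D3(BJ)/def2-SVP in the gas phase lowers the barrier, counted from the reactant at its lowest located minimum, by 2.0 kcal/mol.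

The level of theory is the next thing to vary. Keeping the structures of the saddle point and of the minima on both sides as B3LYP-D3(BJ)/def2-SVP gave them, the barrier in electronic energy above the reactant at its lowest located minimum in the gas phase is 38.4 kcal/mol at B3LYP-D3(BJ)/def2-SVP, 37.8 kcal/mol at PBE0-D3(BJ)/def2-SVP, 37.3 kcal/mol at PBE0-D3(BJ)/def2-TZVP, 39.7 kcal/mol at ωB97X-D/def2-TZVP and 40.0 kcal/mol at ωB97M-V/def2-TZVP. Each of these values can also be set against the level of the geometries. For the first pairing, in electronic energy in the gas phase, the change from B3LYP-D3(BJ)/def2-SVP to PBE0-D3(BJ)/def2-SVP//B3LYP-D3(BJ)/def2-SVP moves the barrier, counted from the reactant at its lowest located minimum, by 0.6 kcal/mol: the two values count as about the same. For the second, in electronic energy in the gas phase, the change from B3LYP-D3(BJ)/def2-SVP to PBE0-D3(BJ)/def2-TZVP//B3LYP-D3(BJ)/def2-SVP lowers the barrier, counted from the reactant at its lowest located minimum, by 1.1 kcal/mol. For the third, in electronic energy in the gas phase, the change from B3LYP-D3(BJ)/def2-SVP to ωB97X-D/def2-TZVP//B3LYP-D3(BJ)/def2-SVP raises the barrier, counted from the reactant at its lowest located minimum, by 1.3 kcal/mol.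

Two solvents, each with two continuum models, come last. For one model of the first solvent, at B3LYP-D3(BJ)/def2-SVP, in electronic energy, a conductor-like polarizable continuum model of acetonitrile in place of the gas phase lowers the barrier, counted from the reactant at its lowest located minimum, by 1.8 kcal/mol. For its second model, at B3LYP-D3(BJ)/def2-SVP, in electronic energy, the SMD (solvation model based on density) continuum model of acetonitrile in place of the gas phase lowers the barrier, counted from the reactant at its lowest located minimum, by 2.1 kcal/mol. Turning to the other solvent, at B3LYP-D3(BJ)/def2-SVP, in electronic energy, a conductor-like polarizable continuum model of toluene in place of the gas phase moves the barrier, counted from the reactant at its lowest located minimum, by 0.9 kcal/mol: the two values count as about the same. With its second model, at B3LYP-D3(BJ)/def2-SVP, in electronic energy, the SMD (solvation model based on density) continuum model of toluene in place of the gas phase lowers the barrier, counted from the reactant at its lowest located minimum, by 1.4 kcal/mol.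

The last question concerns the far end of the path, where the acyl group stands on N9. The step has a reaction energy of 8.4 kcal/mol at B3LYP-D3(BJ)/def2-SVP in the gas phase, in electronic energy, between the minima at the two ends of the path. The step has a reaction energy of 7.2 kcal/mol at ωB97M-V/def2-TZVP//B3LYP-D3(BJ)/def2-SVP in the gas phase, in electronic energy, between the minima at the two ends of the path.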